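The bonds that have to break in `C[N:3]1[C:4](=O)[CH2:1][C@@:7]1(C)c1ccccc1Cl>>C[N:3]=[C:4]=O.C[C:7](c1ccccc1Cl)=[CH2:1]` are C1-C4 and C7-N3, and no new sigma bond is drawn between any two atoms. The four-membered ring of the reactant holds N3, C4, C1 and C7. N3 carries a methyl group, C4 the carbonyl oxygen, C1 is a methylene, and C7 bears a methyl group and an ortho-chlorophenyl group. Once the two ring bonds are gone, N3-C4 rises to a double bond in `CN=C=O`, and C1-C7 rises to a double bond in `C=C(C)c1ccccc1Cl`. The step drawn here, read from left to right, is a [2+2] cycloreversion of a beta-lactam to an alkene and an isocyanate.

The saddle point and the minima on both sides were optimised at B3LYP-D3(BJ)/def2-SVP, and every other level here is a single point on those geometries. How high is the barrier at the level of the geometries? What do the single points give, and how far does each number stand from that first one? Unless something else is named, an energy here is an electronic energy at B3LYP-D3(BJ)/def2-SVP in the gas phase and a barrier is counted from the reactant at its lowest located minimum.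

The climb from the ring to the saddle point comes out as a 50.5 kcal/mol barrier at B3LYP-D3(BJ)/def2-SVP in the gas phase, in electronic energy, above the reactant at its lowest located minimum. The first single point exchanges the basis set alone and yields a 48.5 kcal/mol barrier at B3LYP-D3(BJ)/6-31G(d)//B3LYP-D3(BJ)/def2-SVP in the gas phase, in electronic energy, above the reactant at its lowest located minimum. The second exchanges the functional alone and yields a 60.7 kcal/mol barrier at ωB97X-D/def2-SVP//B3LYP-D3(BJ)/def2-SVP in the gas phase, in electronic energy, above the reactant at its lowest located minimum. The third keeps the functional of the second, takes another basis set and yields a 56.0 kcal/mol barrier at ωB97X-D/6-311+G(d,p)//B3LYP-D3(BJ)/def2-SVP in the gas phase, in electronic energy, above the reactant at its lowest located minimum.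

Now the two ends of the step, with the isocyanate and the alkene apart. The level of the geometries has a reaction energy of 18.6 kcal/mol at B3LYP-D3(BJ)/def2-SVP in the gas phase, in electronic energy, between the separate, relaxed molecules of the two sides. The first single point has a reaction energy of 18.5 kcal/mol at B3LYP-D3(BJ)/6-31G(d)//B3LYP-D3(BJ)/def2-SVP in the gas phase, in electronic energy, between the separate, relaxed molecules of the two sides. The second has a reaction energy of 24.7 kcal/mol at ωB97X-D/def2-SVP//B3LYP-D3(BJ)/def2-SVP in the gas phase, in electronic energy, between the separate, relaxed molecules of the two sides. The third has a reaction energy of 20.2 kcal/mol at ωB97X-D/6-311+G(d,p)//B3LYP-D3(BJ)/def2-SVP in the gas phase, in electronic energy, between the separate, relaxed molecules of the two sides.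

What remains is the distance of each single-point barrier from the level of the geometries. For the exchange of basis set, with B3LYP-D3(BJ)/def2-SVP as the reference, B3LYP-D3(BJ)/6-31G(d)//B3LYP-D3(BJ)/def2-SVP gives a barrier, counted from the reactant at its lowest located minimum, that is 2.0 kcal/mol lower, in electronic energy in the gas phase. For the exchange of functional, with B3LYP-D3(BJ)/def2-SVP as the reference, ωB97X-D/def2-SVP//B3LYP-D3(BJ)/def2-SVP gives a barrier, counted from the reactant at its lowest located minimum, that is 10.2 kcal/mol higher, in electronic energy in the gas phase. For the third single point, with B3LYP-D3(BJ)/def2-SVP as the reference, ωB97X-D/6-311+G(d,p)//B3LYP-D3(BJ)/def2-SVP gives a barrier, counted from the reactant at its lowest located minimum, that is 5.5 kcal/mol higher, in electronic energy in the gas phase.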